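The bonds to be made and broken are named by the atom labels of the reaction as drawn: `Fc1cc(F)cc([CH2:6][OH:5])c1.C/[CH:1]=[N:4]/C>>Fc1cc(F)cc([CH:6]=[O:5])c1.C[CH2:1][NH:4]C`. The step drawn here, read from left to right, is an uncatalysed transfer of two hydrogens from an alcohol to an imine. H6-C1 and H5-N4 are the new bonds on the product side, and H6-C6 and O5-H5 are gone from it. C6-O5 rises to a double bond, and C1-N4 drops to a single bond. On the left stands the alcohol `[OH:5][CH2:6]c1cc(F)cc(F)c1`, a benzyl alcohol whose benzene ring carries two fluorine atoms, each meta to the ring carbon that bears C6. C6 holds that ring, O5, H6 and one further hydrogen, and O5 carries H5. Beside it stands the imine `C/[CH:1]=[N:4]/C`, in which C1 bears a methyl group and one hydrogen and N4 bears a methyl group. On the right stands the aldehyde `[O:5]=[CH:6]c1cc(F)cc(F)c1`, where C6 is a carbonyl carbon bearing the ring and one hydrogen. Next to it stands the amine `C[CH2:1][NH:4]C`, where C1 is a methylene carbon between a methyl group and N4, holding the former H6 and the hydrogen it had in the imine, and N4 bears the former H5, a methyl group and C1. The comparison is of electronic energies in the gas phase; reaction energies are differences between the separate, relaxed molecules of the two sides; the geometries come from B3LYP-D3(BJ)/def2-SVP and stay the same at both levels. This step's reaction energy is -7.3 kcal/mol at B3LYP-D3(BJ)/def2-SVP and -4.7 kcal/mol at ωB97M-V/def2-TZVP: a shift of +2.6 kcal/mol. Within the class, over 168 counted steps, the median shift is +1.7 kcal/mol and eight of ten fall between +0.2 kcal/mol and +2.8 kcal/mol; among those counted, this step lies inside that span. As to a further step of the class, the class's rule gives that step's reaction energy at ωB97M-V/def2-TZVP as the one at B3LYP-D3(BJ)/def2-SVP plus 1.7 kcal/mol, give or take 1.5 kcal/mol, that span's farthest reach from its median; the margin is on the shift between the two levels alone, not on how accurate either level is. Applied to this step, the rule turns -7.3 kcal/mol into -5.6 kcal/mol (plus 1.7 kcal/mol), against -4.7 kcal/mol at ωB97M-V/def2-TZVP, 0.9 kcal/mol away, inside the margin.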